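`C[c:7]1[n:5][n:2]([CH3:4])[cH:6][cH:1]1`

A: Two bonds carry the step. C4-N2 breaks and C4-C6 forms, so the methyl carbon C4 leaves the ring nitrogen N2 and lands on the neighbouring ring carbon C6. The reactant is `Cc1ccn(C)n1`, with labels `C[c:7]1[n:5][n:2]([CH3:4])[cH:6][cH:1]1`.

B: And the product?

A: `CC1=C[C@@H](C)N=N1`, with labels `C[C:7]1=[CH:1][C@@H:6]([CH3:4])[N:2]=[N:5]1`. C6 now bears a hydrogen and the methyl group, which makes it a stereocentre as drawn. N2-N5 rises to a double bond. C6-C1 drops to a single bond. C1-C7 rises to a double bond, and C7-N5 drops to a single bond.

B: So the five-membered ring stays closed and its double bonds are redrawn. What do the reacting atoms look like at the saddle point?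

A: There C4, N2 and C6 form a ring of three atoms, the methyl carbon bridging the two ring atoms between which it moves.

B: Where were the structures optimised?

A: The saddle point and the minima on both sides were optimised at B3LYP-D3(BJ)/def2-SVP. Every other level is a single point on those geometries.

B: Then my questions are these. How high is the barrier at the level of the geometries? What does each of the other levels give? How far does the number move from one level to another?

A: A word on conventions: what follows is electronic energy at B3LYP-D3(BJ)/def2-SVP in the gas phase wherever nothing else is named, with each barrier counted from the minimum at the reactant end of the path. For the methyl shift the calculation gives a barrier of 69.8 kcal/mol in electronic energy above the minimum at the reactant end of the path at B3LYP-D3(BJ)/def2-SVP in the gas phase.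

B: Take the same functional stripped of its correction next.

A: There the calculation gives a barrier of 70.2 kcal/mol in electronic energy above the minimum at the reactant end of the path at B3LYP/def2-SVP//B3LYP-D3(BJ)/def2-SVP in the gas phase.

B: Then the two functionals with the other basis set.

A: One of them yields a barrier of 66.2 kcal/mol in electronic energy above the minimum at the reactant end of the path at M06-2X/def2-TZVP//B3LYP-D3(BJ)/def2-SVP in the gas phase. The other yields a barrier of 65.6 kcal/mol in electronic energy above the minimum at the reactant end of the path at ωB97M-V/def2-TZVP//B3LYP-D3(BJ)/def2-SVP in the gas phase.

B: And the energy of the product side?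

A: The calculation finds a reaction energy of 27.2 kcal/mol in electronic energy between the minima at the two ends of the path at B3LYP-D3(BJ)/def2-SVP in the gas phase. The next level gives a reaction energy of 27.6 kcal/mol in electronic energy between the minima at the two ends of the path at B3LYP/def2-SVP//B3LYP-D3(BJ)/def2-SVP in the gas phase. Then come a reaction energy of 25.3 kcal/mol in electronic energy between the minima at the two ends of the path at M06-2X/def2-TZVP//B3LYP-D3(BJ)/def2-SVP in the gas phase and a reaction energy of 23.0 kcal/mol in electronic energy between the minima at the two ends of the path at ωB97M-V/def2-TZVP//B3LYP-D3(BJ)/def2-SVP in the gas phase.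

B: Now the shifts of the barrier, in the same order.

A: According to the calculation, going from B3LYP-D3(BJ)/def2-SVP to B3LYP/def2-SVP//B3LYP-D3(BJ)/def2-SVP, in electronic energy in the gas phase, moves the barrier, counted from the minimum at the reactant end of the path, by 0.4 kcal/mol, which counts as about the same. Next, going from B3LYP-D3(BJ)/def2-SVP to M06-2X/def2-TZVP//B3LYP-D3(BJ)/def2-SVP, in electronic energy in the gas phase, lowers the barrier, counted from the minimum at the reactant end of the path, by 3.7 kcal/mol. Finally, going from B3LYP-D3(BJ)/def2-SVP to ωB97M-V/def2-TZVP//B3LYP-D3(BJ)/def2-SVP, in electronic energy in the gas phase, lowers the barrier, counted from the minimum at the reactant end of the path, by 4.2 kcal/mol.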